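`C[Si:5](C)(C)[CH2:9][C:4](c1ccccc1Cl)=[O:3]`

Notes to self, structures first. Si5 carries three methyl groups and sits on the methylene carbon C9. C9 is joined to the carbonyl carbon C4, and C4 bears O3 and a benzene ring with a chlorine on the ring carbon next to the point of attachment. The step as drawn is `C[Si:5](C)(C)[CH2:9][C:4](c1ccccc1Cl)=[O:3]>>C[Si:5](C)(C)[O:3][C:4](c1ccccc1Cl)=[CH2:9]`.

As drawn, from left to right, this step is a 1,3-shift of a silyl group from carbon to oxygen.

Reading the drawing: Si5-O3 forms and Si5-C9 breaks, while C9-C4 rises to a double bond and C4-O3 drops to a single bond.

The forecaster reasoned that trading a silicon-carbon bond for a much stronger silicon-oxygen bond would more than pay for giving up the carbonyl. It expected only a small net gain from conjugation with the ring, since the ketone should already enjoy that conjugation. The forecaster concluded that the step should run clearly downhill. For the climb, the forecaster pictured a tight cyclic transition state with silicon briefly pentacoordinate. The cost was expected to come from that tight arrangement and from negative charge building on C9 before silicon reached O3. The carbonyl and the ring were expected to help by spreading that charge (mistakenly for the ring, since it sits on C4 and resonance carries the charge only onto O3), and the chlorine to add a little, but the forecaster judged the shift costly all the same.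

Now the height. To fix the convention: unless something else is named, an energy here is an electronic energy at ωB97M-V/def2-TZVP on geometries from B3LYP-D3(BJ)/def2-SVP in the gas phase, and a barrier is counted from the reactant at its lowest located minimum. The saddle point carries a barrier of 29.7 kcal/mol in electronic energy above the reactant at its lowest located minimum at ωB97M-V/def2-TZVP//B3LYP-D3(BJ)/def2-SVP in the gas phase.

The blind forecast of 33.0 kcal/mol for the barrier in electronic energy above the reactant at its lowest located minimum at ωB97M-V/def2-TZVP//B3LYP-D3(BJ)/def2-SVP in the gas phase lies 3.3 kcal/mol over the calculated value.

Zero-point energy comes in next, with a barrier of 28.7 kcal/mol in electronic energy with zero-point energy above the reactant at its lowest located minimum at ωB97M-V/def2-TZVP//B3LYP-D3(BJ)/def2-SVP in the gas phase. Going from electronic energy to electronic energy with zero-point energy at B3LYP-D3(BJ)/def2-SVP in the gas phase moves the barrier, counted from the reactant at its lowest located minimum, by 1.0 kcal/mol, which counts as about the same.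

Then enthalpy, where the calculation has a barrier of 28.4 kcal/mol in enthalpy above the reactant at its lowest located minimum at ωB97M-V/def2-TZVP//B3LYP-D3(BJ)/def2-SVP in the gas phase. Going from electronic energy to enthalpy at B3LYP-D3(BJ)/def2-SVP in the gas phase lowers the barrier, counted from the reactant at its lowest located minimum, by 1.3 kcal/mol.

The harmonic free energy brings a barrier of 29.7 kcal/mol in free energy (harmonic, 1 atm) above the reactant at its lowest located minimum at ωB97M-V/def2-TZVP//B3LYP-D3(BJ)/def2-SVP in the gas phase. Going from electronic energy to free energy (harmonic, 1 atm) at B3LYP-D3(BJ)/def2-SVP in the gas phase moves the barrier, counted from the reactant at its lowest located minimum, by 0.0 kcal/mol, which counts as about the same.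

The treatment of low modes after Grimme gives each vibration an entropy between that of a harmonic oscillator and that of a free rotor, closer to the rotor the softer the vibration, while zero-point energy and enthalpy stay harmonic. With it comes a barrier of 29.3 kcal/mol in free energy (low modes after Grimme, 1 atm) above the reactant at its lowest located minimum at ωB97M-V/def2-TZVP//B3LYP-D3(BJ)/def2-SVP in the gas phase. Going from electronic energy to free energy (low modes after Grimme, 1 atm) at B3LYP-D3(BJ)/def2-SVP in the gas phase moves the barrier, counted from the reactant at its lowest located minimum, by 0.4 kcal/mol, which counts as about the same.

The standard state closes the list of kinds, with a barrier of 29.7 kcal/mol in free energy (harmonic, 1 M) above the reactant at its lowest located minimum at ωB97M-V/def2-TZVP//B3LYP-D3(BJ)/def2-SVP in the gas phase and a barrier of 29.3 kcal/mol in free energy (low modes after Grimme, 1 M) above the reactant at its lowest located minimum at ωB97M-V/def2-TZVP//B3LYP-D3(BJ)/def2-SVP in the gas phase.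

Now the starting point. Counting from where the path itself begins gives a barrier of 29.8 kcal/mol in electronic energy above the minimum at the reactant end of the path at ωB97M-V/def2-TZVP//B3LYP-D3(BJ)/def2-SVP in the gas phase.

Where the step leads comes last. It closes on a reaction energy in electronic energy between the separate, relaxed molecules of the two sides at ωB97M-V/def2-TZVP//B3LYP-D3(BJ)/def2-SVP in the gas phase that comes to -10.6 kcal/mol.

The blind forecast of -15.0 kcal/mol for the reaction energy in electronic energy between the separate, relaxed molecules of the two sides at ωB97M-V/def2-TZVP//B3LYP-D3(BJ)/def2-SVP in the gas phase lies 4.4 kcal/mol under the calculated value.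

The path has a reaction energy in electronic energy between the minima at the two ends of the path at ωB97M-V/def2-TZVP//B3LYP-D3(BJ)/def2-SVP in the gas phase that comes to -9.1 kcal/mol.

The geometry optimisation has a reaction energy in electronic energy between the minima at the two ends of the path at B3LYP-D3(BJ)/def2-SVP in the gas phase that comes to -6.5 kcal/mol.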